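The bonds to be made in `[CH:9]#[N+:8][NH-:6].Clc1cccc([C:5]#[N:2])c1>>Clc1cccc(-[c:5]2[nH:6][n:8][cH:9][n:2]2)c1` are C9-N2 and N6-C5, and none of the drawn bonds breaks. As drawn, from left to right, this step is a 1,3-dipolar cycloaddition of a nitrile imine to a nitrile. In `[CH:9]#[N+:8][NH-:6]`, a chain of three atoms, C9 carries one hydrogen and is triple-bonded to N8, which bears a formal positive charge. N8 is singly bonded to N6, which carries one hydrogen and a formal negative charge. In `Clc1cccc([C:5]#[N:2])c1`, a benzene ring carries a chlorine atom and, meta to it, a cyano group. The cyano carbon C5 is bonded to the ring and triple-bonded to the cyano nitrogen N2. The triple bonds C9-N8 and N2-C5 of the reactants become ring bonds. The product `Clc1cccc(-[c:5]2[nH:6][n:8][cH:9][n:2]2)c1` contains a new five-membered triazole ring made up of C5, N6, N8, C9 and N2, and it has no formal charges: C5 bears the chlorophenyl group, while N6 and C9 each bear one hydrogen. Counted from the separated molecules: electronic energies, gas phase, geometries from B3LYP-D3(BJ)/def2-SVP throughout. At M06-2X/def2-TZVP this step's barrier is 10.9 kcal/mol, at ωB97M-V/def2-TZVP 9.1 kcal/mol: a move by -1.8 kcal/mol. For that change the class's median is -2.0 kcal/mol over 39 steps computed alike; eight of ten lie between -2.3 kcal/mol and -1.3 kcal/mol; this step lies inside that span. For a next step of this class computed alike, add the class's median to its barrier at M06-2X/def2-TZVP and allow 0.7 kcal/mol either way for the barrier at ωB97M-V/def2-TZVP: the sum lay that near in eight of ten or more of the steps counted. Left as it stands, this step's 10.9 kcal/mol at M06-2X/def2-TZVP lies 1.8 kcal/mol from its barrier at ωB97M-V/def2-TZVP; the class's median added gives a sum of 8.9 kcal/mol, 0.2 kcal/mol away: within the allowance. This step is not among the 39 steps counted.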